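`C=C[C:2]#[N+:7][O-:8].COc1ccc(S(=O)(=O)[C:3]#[N:5])cc1`

How does the barrier of this ring closure change when the group on C2 of the nitrile oxide is swapped, and what else changes along with it?

Let us take it slowly, and begin with a drawing. Here is the reaction of the vinyl member, with labels on the reacting atoms: `C=C[C:2]#[N+:7][O-:8].COc1ccc(S(=O)(=O)[C:3]#[N:5])cc1>>C=C[c:2]1[n:7][o:8][c:3](S(=O)(=O)c2ccc(OC)cc2)[n:5]1`. On the left stand two molecules. One of them, `C=C[C:2]#[N+:7][O-:8]`, is the nitrile oxide: a chain of C2, N7 and O8, with a triple bond between C2 and N7, a positive formal charge on N7 and a negative one on O8. The vinyl group sits directly on C2, and O8 at the other end of the chain carries nothing further. The other molecule, `COc1ccc(S(=O)(=O)[C:3]#[N:5])cc1`, is the sulfonyl cyanide: C3 is triply bonded to N5 and singly bonded to the sulfur of a sulfonyl group, and that sulfur carries an aryl ring with a methoxy group opposite it.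

Now read the right side of the drawing. Two bonds form, C2-N5 and O8-C3, and the atoms C2, N7, O8, C3 and N5 close into one ring. At the transition state the reacting atoms form a ring of five atoms in all four members.

What varies is the group on C2. The other three members carry `N#CC#[N+][O-]` with a cyano group, `[O-][N+]#CC(F)(F)F` with a trifluoromethyl group and `CC#[N+][O-]` with a methyl group, each meeting `COc1ccc(S(=O)(=O)C#N)cc1`. In every member the varied group is bonded directly to a reacting atom, and it is bonded through a carbon. The four fall into two pairs as drawn. In the vinyl and cyano members that carbon carries a multiple bond; in the trifluoromethyl and methyl members it carries single bonds alone, to three fluorines or three hydrogens.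

So there are two plain questions. How high is the barrier in each member? And which other quantity changes from member to member along with it?

The setting, unless another is named: electronic energy, ωB97M-V/def2-TZVP//B3LYP-D3(BJ)/def2-SVP, the gas phase, with a barrier measured from the complex of the two partners. Take the pair with the multiple bond to begin with: the barrier in electronic energy above the complex of the two partners at ωB97M-V/def2-TZVP//B3LYP-D3(BJ)/def2-SVP in the gas phase for the cyano member, 18.4 kcal/mol, is higher than that for the vinyl member, 16.0 kcal/mol. In the pair with single bonds alone, the barrier in electronic energy above the complex of the two partners at ωB97M-V/def2-TZVP//B3LYP-D3(BJ)/def2-SVP in the gas phase for the trifluoromethyl member, 17.8 kcal/mol, and that for the methyl member, 17.0 kcal/mol, are about the same. Across the four members the calculation spans a range of 2.4 kcal/mol between the lowest and the highest value of the barrier in electronic energy above the complex of the two partners at ωB97M-V/def2-TZVP//B3LYP-D3(BJ)/def2-SVP in the gas phase in the series.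

Now look at the whole path. The ring closure of the vinyl member comes to a reaction energy for the vinyl member of -55.6 kcal/mol in electronic energy between the minima at the two ends of the path at ωB97M-V/def2-TZVP//B3LYP-D3(BJ)/def2-SVP in the gas phase. Beside it stands a reaction energy for the cyano member of -54.7 kcal/mol in electronic energy between the minima at the two ends of the path at ωB97M-V/def2-TZVP//B3LYP-D3(BJ)/def2-SVP in the gas phase. The other pair has a reaction energy for the trifluoromethyl member of -58.3 kcal/mol in electronic energy between the minima at the two ends of the path at ωB97M-V/def2-TZVP//B3LYP-D3(BJ)/def2-SVP in the gas phase, next to a reaction energy for the methyl member of -54.3 kcal/mol in electronic energy between the minima at the two ends of the path at ωB97M-V/def2-TZVP//B3LYP-D3(BJ)/def2-SVP in the gas phase.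

Next we go to the transition state itself, and ask how far the new bonds have come there. Here by bond order is meant the Wiberg bond order in the IAO basis, at B3LYP-D3(BJ)/def2-SVP. The transition state is early in all four members. The two forming bonds have made 22% of their change in bond order on average at the transition state of the vinyl member, and the two forming bonds have made 22% of their change in bond order on average at the transition state of the cyano member. The two forming bonds have made 21% of their change in bond order on average at the transition state of the trifluoromethyl member, and the two forming bonds have made 23% of their change in bond order on average at the transition state of the methyl member.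

How evenly do C2-N5 and O8-C3 share that change? Taking the four members at once, in rising order of the synchronicity at the transition state: the trifluoromethyl member, 0.79, and the cyano member, 0.82, about the same; the vinyl member, 0.91, and the methyl member, 0.95, about the same. Two members have a fact of their own here: at the transition state of the vinyl member, C2-N5 and O8-C3 are about equally far along, and C2-N5 and O8-C3 are about equally far along at the transition state of the methyl member.

That leaves the distances between the atoms that are about to bond, one new bond at a time. Start with the bond to N5: in rising order of the length of C2-N5 at the transition state: the cyano member, 2.02 Å, and the trifluoromethyl member, 2.02 Å, about the same; the vinyl member, 2.08 Å, and the methyl member, 2.09 Å, about the same.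

Does the C2-N5 distance go along with the barrier?

Among the four members, in every pair that differs in both, the lower barrier in electronic energy above the complex of the two partners at ωB97M-V/def2-TZVP//B3LYP-D3(BJ)/def2-SVP in the gas phase goes with the longer C2-N5 distance at the transition state.

Now the other new bond, O8-C3: in rising order of the length of O8-C3 at the transition state: the methyl member, 2.14 Å, and the vinyl member, 2.16 Å, about the same; the cyano member, 2.24 Å; the trifluoromethyl member, 2.31 Å.

Does the O8-C3 distance go along with the barrier?

Among the four members, in every pair that differs in both, the lower barrier in electronic energy above the complex of the two partners at ωB97M-V/def2-TZVP//B3LYP-D3(BJ)/def2-SVP in the gas phase goes with the shorter O8-C3 distance at the transition state.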